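Which groups sit at the reacting atoms can be read from the drawing: `COC(=O)C[N+:1](=[CH2:5])[O-:8].C/[CH:4]=[CH:2]/C=O>>COC(=O)C[N:1]1[CH2:5][C@@H:2](C=O)[C@H:4](C)[O:8]1`. The step drawn here, read from left to right, is a 1,3-dipolar cycloaddition of a nitrone to an alkene. The nitrone on the left has its carbon end, C5, as an unsubstituted methylene, doubly bonded to N1. N1 bears the formal positive charge and, as its substituent, a methylene linked to a methyl ester group; O8 bears the formal negative charge. The alkene on the left is a separate molecule, an aldehyde whose double bond runs between C2 and C4. C2 carries the formyl group, which places the carbonyl directly next to the double bond; C4 carries a methyl group, and the two groups are trans across C2-C4. On the right stands one molecule, with a five-membered ring of N1, C5, C2, C4 and O8. The new bond C5-C2 joins the methylene end to the formyl-bearing carbon, and the new bond O8-C4 joins the oxygen to the methyl-bearing carbon. C5-N1 drops to a single bond, and C2-C4 drops to a single bond. No atom pair drawn as bonded on the left is unbonded on the right. The formal charges on N1 and O8 are absent from the product. C2 and C4 are stereocentres in the product, each drawn with a defined configuration. The class is one in which two molecules become one; both reaction energies are taken between the separate, relaxed molecules of the two sides, the reactant side's energy being taken off the product side's; the geometries, the harmonic frequencies and the energies all come from one level, B3LYP-D3(BJ)/def2-SVP in the gas phase. For this step the calculation gives a reaction energy of -31.3 kcal/mol in electronic energy and of -27.0 kcal/mol with zero-point energy: its correction is +4.3 kcal/mol. Joining two molecules into one turns part of their free motion into vibrations; each vibration holds zero-point energy even at absolute zero, and the product side carries more of that energy. Across all classes, over 22,029 computed steps in which two molecules become one (none larger than 28 non-hydrogen atoms), the median of the corrections is +4.5 kcal/mol and four in five fall between +3.4 kcal/mol and +5.6 kcal/mol; for a step whose class is not counted, that gives: electronic reaction energy plus 4.5 kcal/mol, margin 1.1 kcal/mol. That margin comes from the classes counted, most of them cycloadditions, and holds less often outside them. In this class by itself 494 steps are counted: a median correction of +4.2 kcal/mol, with four in five from +3.6 kcal/mol to +4.7 kcal/mol; this step lies inside that range. For a further step of the class: add 4.2 kcal/mol to its electronic reaction energy to obtain the one with zero-point energy; margin 0.6 kcal/mol, that range's farthest reach from its median; neither margin says how accurate a reaction energy is at this level: each measures the spread of the correction. This step by the coarser rule: -26.8 kcal/mol, against -27.0 kcal/mol from the calculation, a gap of 0.2 kcal/mol, inside that rule's margin of 1.1 kcal/mol. The class's rule yields -31.3 kcal/mol plus 4.2 kcal/mol, that is -27.1 kcal/mol, and leaves 0.1 kcal/mol to the computed -27.0 kcal/mol: inside the class's margin of 0.6 kcal/mol; of the two the class's rule lands nearer.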